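`C[C:2](=[O:9])[N:3](c1ccc(C(F)(F)F)cc1)[SiH3:7]`

A: Start with what sits on the nitrogen. N3 carries three groups: a silyl group through Si7, a benzene ring with a trifluoromethyl group para to N3, and the acetyl carbon C2.

B: And next to it?

A: C2 holds a methyl group and a double bond to O9. O9 has no other neighbour. Si7 carries three hydrogens besides N3.

B: Where does the reaction take all that?

A: As drawn, it runs `C[C:2](=[O:9])[N:3](c1ccc(C(F)(F)F)cc1)[SiH3:7]>>C/[C:2]([O:9][SiH3:7])=[N:3]\c1ccc(C(F)(F)F)cc1`.

B: Read it off for me. What stays put?

A: The methyl group stays on C2, the benzene ring stays on N3, and the trifluoromethyl group stays on the ring. The three hydrogens stay on Si7.

B: So the change is confined to four atoms?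

A: Yes. Silicon sits on nitrogen in the reactant and on oxygen in the product. Si7-N3 breaks, and Si7-O9 forms.

B: What becomes of the carbon between them?

A: C2 stands between N3 and O9 on both sides of the arrow. N3-C2 rises to a double bond, and C2-O9 drops to a single bond.

B: Count the neighbours for me.

A: N3 has three neighbours in the reactant and two in the product. O9 has one in the reactant and two in the product. C2 has three on each side, and Si7 has four on each side.

B: So the silyl group travels from one end of the nitrogen-carbon-oxygen chain to the other?

A: Yes, in one step, with one saddle point between the two minima.

B: How high is that saddle point?

A: Energies are electronic, at B3LYP-D3(BJ)/def2-SVP; the barrier is counted from the minimum at the reactant end of the path; each number in a solvent rests on single points at the gas-phase geometries and is set against the gas phase; 0.5 kcal/mol or less counts as about the same. The calculation finds a barrier of 11.8 kcal/mol in the gas phase for this transfer of Si7.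

B: For acetonitrile, the conductor-like model raises the barrier by 0.2 kcal/mol; SMD lowers it by 0.5 kcal/mol: both count as about the same as in the gas phase.

A: For toluene, the conductor-like model raises the barrier by 0.1 kcal/mol; SMD lowers it by 0.2 kcal/mol: both count as about the same as in the gas phase.

B: Between the two solvents in the conductor-like model the barrier differs by 0.1 kcal/mol, which counts as about the same.

A: By charge is meant the IAO charge.

B: The labelled atoms are the silicon Si7, the nitrogen N3, the acetyl carbon C2 and the oxygen O9; at them Si7-N3 breaks, Si7-O9 forms, N3-C2 rises to a double bond and C2-O9 drops to a single bond.

A: The labelled atoms bear about as much charge, whatever its sign, at the transition state as at the reactant end of the path. Of every 100 steps computed alike whose labelled atoms bear about as much charge, signs aside, at the transition state, acetonitrile in the conductor-like model lowers the barrier in 46, leaves it about the same in 36 and raises it in 18: this step is one of the 36 with about the same barrier; in SMD acetonitrile leaves this step's barrier about the same.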